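Question: for the rearrangement `CCO[C@@H:7]([CH:6]=[CH2:4])[O:3][C:8]#[N:9]>>CCO/[CH:7]=[CH:6]/[CH2:4][N:9]=[C:8]=[O:3]`, how high is the barrier, how long are the two changing single bonds at the saddle point, and where along the path does that saddle point lie?

The forecaster could see the two drawn structures, the bonds that change, the method and the medium; it could see no number. The structures say this much. In `[CH2:4]=[CH:6][C@@H:7]([O:3][C:8]#[N:9])OCC`, C7 carries the ethoxy oxygen, the cyanate oxygen O3 and the vinyl group made of C6 and C4. The bond O3-C7 breaks, and N9-C4 forms at the other end of the allyl unit. C7-C6 and O3-C8 rise to double bonds, while C6-C4 drops to a single bond and C8-N9 drops from a triple to a double bond. The product `CCO/[CH:7]=[CH:6]/[CH2:4][N:9]=[C:8]=[O:3]` is an isocyanate bound to C4. The reacting atoms O3, C8, N9, C4, C6 and C7 form a ring of six atoms at the transition state.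

The forecaster reasoned that the ethoxy oxygen could donate into the orbital that empties at C7 as the cyanate oxygen leaves. It expected the breaking of the carbon-oxygen bond therefore to run further than the making of the carbon-nitrogen bond, and it guessed both distances accordingly. The same donor group should bring the barrier below that of an allyl cyanate that lacks it, the forecaster thought. The forecaster judged that both bond changes would stand near the middle of their course, and it concluded that the transition state would be central.

Now the calculation, beginning with the geometry. The optimised saddle point has a single imaginary frequency of 150i cm-1. In it the new bond is found as N9-C4 at 2.69 Å at the transition state, against N9-C4 at 1.45 Å at the product end of the path. On this distance, the blind forecast of 2.10 Å for N9-C4 at the transition state came out 0.59 Å too short. The bond to the leaving oxygen appears as O3-C7 at 2.08 Å, starting from O3-C7 at 1.53 Å at the reactant end of the path. The blind forecast of 2.30 Å for O3-C7 at the transition state came out 0.22 Å too long.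

The energy comes next, and its convention has to be fixed: unless something else is named, an energy here is an electronic energy at ωB97M-V/def2-TZVP on geometries from B3LYP-D3(BJ)/def2-SVP in the gas phase, and a barrier is counted from the reactant at its lowest located minimum. The climb from the cyanate to the six-membered saddle point is a barrier in electronic energy above the reactant at its lowest located minimum at ωB97M-V/def2-TZVP//B3LYP-D3(BJ)/def2-SVP in the gas phase that comes to 11.9 kcal/mol. For the height, the blind forecast of 19.0 kcal/mol for the barrier in electronic energy above the reactant at its lowest located minimum at ωB97M-V/def2-TZVP//B3LYP-D3(BJ)/def2-SVP in the gas phase came out 7.1 kcal/mol too high. The whole step has a reaction energy in electronic energy between the separate, relaxed molecules of the two sides at ωB97M-V/def2-TZVP//B3LYP-D3(BJ)/def2-SVP in the gas phase that comes to -23.0 kcal/mol.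

What remains is the place of the saddle point on the path, which is read from bond orders; bond orders are Wiberg bond orders in the IAO basis and charges are IAO charges, at B3LYP-D3(BJ)/def2-SVP. The computed structure shows a bond order of 0.10 for N9-C4 at the transition state and a bond order of 0.28 for O3-C7. In terms of progress, N9-C4 has made 10% of its change in bond order, and O3-C7 has made 63% of its change in bond order. The two forming and breaking bonds have made 36% of their change in bond order on average. Regarding position, the blind forecast that the transition state would be central does not hold: the saddle point is early.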